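How high is the barrier to turning the amide in the middle of this molecule? Here is the drawing:

`Cc1sc([C@H]2N(C(CN(C(C)=O)C)=O)CCC2)c[c:1]1[C:2](=[O:4])[NH:5][c:7]1[n:3]cc(s1)Cl`

The moving part is C2-N5, the bond from the carbonyl carbon C2 to N5, which carries H5 and the thiazole carbon C7. The motion is a rotation about the carbon-nitrogen bond of an N-aryl amide. On the other side of the carbonyl, C2 hangs from C1 of a thiophene ring, with a methyl group on the neighbouring ring carbon, and the thiazole has a chlorine on its far side. The neural network potential OrbMol v2 produced both energies and geometries.

The forecaster worked blind, with a note on the starting form, the drawing and the kind of step in hand, and no number. It took the start for the deep minimum, with C7 beside O4, the thiazole lying flat with its ring sulfur facing O4, and H5 held away from everything bulky. In the end form it saw H5 beside O4 and the thiazole pushed toward the thiophene, whose ortho methyl group forced the carbonyl out of the ring plane; with the sulfur-oxygen contact gone, the dipoles poorly aligned and the rings crowding each other, it placed the end above the start by somewhat more than for a simple anilide. It reasoned that the barrier came from breaking the donation of the nitrogen lone pair into the carbonyl, a donation already weakened by the electron-poor chlorothiazole and by the thiophene's own donation to the carbonyl. Both effects, it judged, pulled the barrier below that of a plain alkyl amide, while losing the flat thiazole contact pushed it up a little. At the saddle it pictured nitrogen going pyramidal and C2-N5 becoming almost a single bond.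

Now the calculation's side of the story. The zero is the starting form, with gas-phase electronic energy, unless noted. The path crosses a saddle point 16.0 kcal/mol above the start in electronic energy, and the corrected profile gives a barrier of 15.6 kcal/mol in free energy (298 K, one atmosphere, low modes after Grimme). The path started from one starting conformer. The guess for the barrier in electronic energy, 15.0 kcal/mol, was 1.0 kcal/mol too low. The end form faces a barrier of 10.1 kcal/mol in electronic energy for the way back. The second minimum sits 5.9 kcal/mol above the first in electronic energy, and in free energy at 298 K the end lies at 5.0 kcal/mol against the start. The forecast of 5.5 kcal/mol for the end minus the start in electronic energy came out 0.4 kcal/mol too low.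

On to the geometry. C7 and H5 trade places: C7 is on the side of O4 at the start, H5 at the end. At the start the torsion angle O4-C2-N5-H5 is about 175°, at the saddle point 71°, at the end about 10°; the torsion angle O4-C2-N5-C7 reads -60° at the transition state, against about 0° at the start and about -155° at the end. At the saddle point both groups on N5 lean toward O4, one on each face of the carbonyl plane. C2-N5 runs from 1.37 Å through 1.46 Å at the saddle point to 1.39 Å. The guess for the axis at the transition state, 1.44 Å, proved 0.02 Å too short. The total of the bond angles around N5 moves from 360° through about 340° in the transition state to 358°. The tilt about N5-C7, counted from flat, is about 0° at the start, about 35° at the transition state and about 5° at the end. At the transition state C2-O4 comes to 1.21 Å; it is 1.22 Å at the start and 1.21 Å at the end. A turn about C1-C2 comes with the motion. Only one of the two paths over the top was followed.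

One last line for the margin, on where all these energies come from. OrbMol v2 imitates ωB97M-V/def2-TZVPD.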